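This case opens at the reactant end of the path, with the structure `C[C:4]1=[CH:10][CH:9]=[C:3](c2ccc(Br)cc2)[CH2:2][S:7](=O)(=O)[CH2:6]1`. Its ring has seven members: S7, C2, C3, C9, C10, C4 and C6, in that order around the ring. S7 carries two oxygen atoms and is bonded to two methylene carbons, C2 and C6. C3 carries the bromophenyl group and C4 carries a methyl group, and the ring holds two double bonds as drawn, C3-C9 and C10-C4, joined through C9-C10.

The reaction as drawn is `C[C:4]1=[CH:10][CH:9]=[C:3](c2ccc(Br)cc2)[CH2:2][S:7](=O)(=O)[CH2:6]1>>C[C:4](/[CH:10]=[CH:9]\[C:3](c1ccc(Br)cc1)=[CH2:2])=[CH2:6].O=[S:7]=O`. The step drawn here, read from left to right, is a cheletropic loss of sulfur dioxide from a 2,7-dihydrothiepine 1,1-dioxide to a hexa-1,3,5-triene whose middle double bond is cis along the chain.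

Read from the drawing, two bonds break, C2-S7 and C6-S7, and S7 leaves with its two oxygen atoms. No new bond joins a fresh pair of atoms. The carbon chain is rewritten instead: C2-C3, C9-C10 and C4-C6 each rise to a double bond, while C3-C9 and C10-C4 each drop to a single bond.

The two bonds to S7 are drawn alike, but their carbons differ. C2 is attached to C3, the carbon with the bromophenyl group. C6 is attached to C4, the carbon with the methyl group. Three matters stay open in the drawing: whether the two bonds change together, where on the path the transition state lies, and how high it stands.

Answers need numbers, and numbers need a convention. What follows is electronic energy at B3LYP-D3(BJ)/def2-SVP in the gas phase wherever nothing else is named, with each barrier counted from the minimum at the reactant end of the path. The bond orders are of Wiberg's kind, in the IAO basis and the charges are IAO charges.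

S7 and its two bonds to carbon are the place to look. At 24% of the stretch of the path in which the bonds change the electronic energy at B3LYP-D3(BJ)/def2-SVP in the gas phase is 16.0 kcal/mol above the minimum at the reactant end of the path, with C2-S7 at 1.92 Å (bond order 0.66), C6-S7 at 2.20 Å (0.48).

Do C2-S7 and C6-S7 change together, or one after the other? Along the path C6-S7 changes before C2-S7. C6-S7 is half changed at 34% of the stretch of the path in which the bonds change, and C2-S7 is half changed at 51% of that stretch. Along the path the bonds change in one stage.

Where does the transition state lie? The transition state comes at 51% of the stretch of the path in which the bonds change. At the transition state, C6-S7 is further along than C2-S7. How much of the change in bond order has been made at that point? The two breaking bonds have made 63% of their change in bond order at the transition state, on average: by that measure (under 40% early, over 60% late) it is late; where it lies on the way, in per cent of the stretch, is another measure.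

How high is that transition state? The calculation finds a 23.2 kcal/mol barrier in electronic energy above the minimum at the reactant end of the path at B3LYP-D3(BJ)/def2-SVP in the gas phase. Beside it stands a 39.7 kcal/mol barrier in electronic energy above the minimum at the reactant end of the path at ωB97M-V/def2-TZVP//B3LYP-D3(BJ)/def2-SVP in the gas phase.

The atoms to look at next are again C2, C6 and S7. At 98% of the stretch of the path in which the bonds change the electronic energy at B3LYP-D3(BJ)/def2-SVP in the gas phase is 18.2 kcal/mol above the minimum at the reactant end of the path, with C2-S7 at 2.68 Å (bond order 0.10), C6-S7 at 2.98 Å (0.03). The point at 98% of that stretch is not the path's end: its energy stands 4.5 kcal/mol above the minimum at the product end of the path. The step as a whole carries a reaction energy of 13.7 kcal/mol in electronic energy between the minima at the two ends of the path at B3LYP-D3(BJ)/def2-SVP in the gas phase. With the geometries unchanged, a better level, ωB97M-V/def2-TZVP, gives this step a reaction energy of +22.9 kcal/mol.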